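How high is the barrier for this ring to leave its chair? Turn to the drawing: `[C:3]([C@@H:8](Nc1ccnc2cc(ccc21)Cl)[C@H](C)O)(=O)[N:6]1[CH2:5][CH2:7][N:9]([CH2:2][CH2:1]1)[CH3:4]`. The moving atoms form the ring N6-C1-C2-N9-C7-C5, closed by the bond from C5 back to N6. What happens here is a piperazine ring leaving its chair. N6 carries the carbonyl carbon C3, and N9 carries the methyl carbon C4. C3 links to C8, which holds a hydroxyethyl arm and an amine nitrogen leading to the chloroquinoline, and all of that sits outside the moving ring. C4 on N9 is equatorial in the starting chair. From the chair the ring moves to a boat-like form. The source of both geometries and energies is a neural network potential named OrbMol v2.

The forecaster began with the contrast between the ring nitrogens: N6, as part of an amide, sat almost flat and shared its lone pair with C3, which made that side of the ring easier to flatten, while N9 stayed pyramidal. It reasoned that leaving the chair meant passing through a half-chair-like geometry with eclipsing along C1-C2 or C5-C7 and around N9, and it took that eclipsing as the main cost. It started from a cyclohexane-like barrier and let the flat N6 trim it, though the acyl group pushed back, with C1 and C5 sitting near the carbonyl oxygen and the substituted C8 side. In the twist-boat it saw C4 staying pseudo-equatorial at a minor penalty, and the amide keeping its conjugation with only a little twisting. It treated the side chain as a spectator, with the hydroxyl and the quinoline-bearing amine lying mostly away from the ring. It placed the end form somewhat below the cyclohexane value, reasoning that nitrogen has fewer hydrogens to eclipse.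

Now the calculation. Counting starts at the starting form, with gas-phase electronic energy, save where noted. The search locates a saddle point 7.9 kcal/mol above the start in electronic energy. The barrier is that of one starting conformer. The companion figure is 8.3 kcal/mol as the free energy of activation at 298 K (Grimme's treatment of low modes). The potential approximates ωB97M-V with def2-TZVPD. On the barrier in electronic energy the forecaster named 10.3 kcal/mol, which is 2.4 kcal/mol too high.

Next comes the end of the step. The step ends 3.3 kcal/mol above its start in electronic energy. In free energy at 298 K, end minus start is 4.2 kcal/mol. For the end minus the start in electronic energy the guess stood at 5.5 kcal/mol, 2.2 kcal/mol too high. The boat-like form then faces a barrier of 4.6 kcal/mol in electronic energy for the way back.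

On to the geometry. At the saddle point the total pucker of the ring comes to 0.62 Å; it is 0.56 Å in the chair and 0.76 Å in the boat-like form. The sum of the three bond angles at N9 goes from about 330° in the chair to 330° at the saddle point and to about 330° in the boat-like form. At the saddle point the twist about C3-N6 (zero when flat) comes to about 5°. The inverted chair lies beyond this step and was not computed.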